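The question is how high the barrier of the step `C[C:3]([CH3:7])=[CH:8]/[C:6](C)=[N:1]/CC#N>>C[C:3](=[CH2:7])/[CH:8]=[C:6](/C)[NH:1]CC#N` stands and what its transition state looks like.

The forecaster pictured a cyclic transition state with H7 bridging C7 and N1. The step drawn here, read from left to right, is a [1,5] sigmatropic shift of hydrogen from a methyl group, cis to the imine carbon and facing the lone pair of nitrogen, to the nitrogen of a 1-azadiene, giving a dienamine. In the drawn reactant, C7 is a methyl carbon on C3, C3 is double-bonded to C8, C8 is joined to C6, and C6 is double-bonded to N1, which bears the cyanomethyl group. H7-C7 breaks and H7-N1 forms; C7-C3 and C8-C6 rise to double bonds, while C3-C8 and C6-N1 drop to single bonds.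

The forecaster reasoned that the barrier would come mainly from a strong carbon-hydrogen bond that would have to be largely broken, and that a bent three-centre arrangement would add to that cost. The forecaster thought that a lone-pair bearing nitrogen at the receiving end would make the barrier lower than in an all-carbon chain. The cyanomethyl group on N1 was thought to cancel part of that benefit. The forecaster assumed that H7 would stand roughly midway between C7 and N1. It expected H7-C7 to be clearly stretched and H7-N1 to be a little shorter than H7-C7. The forecaster judged the step to be mildly uphill and concluded that the transition state should be central.

Now the calculation. Energies are given in electronic energy at ωB97M-V/def2-TZVP//B3LYP-D3(BJ)/def2-SVP in the gas phase and a barrier is counted from the minimum at the reactant end of the path, unless something else is named. The energy balance of the step comes out as a reaction energy that comes to 2.9 kcal/mol between the minima at the two ends of the path, in electronic energy at ωB97M-V/def2-TZVP//B3LYP-D3(BJ)/def2-SVP in the gas phase. The path runs in one stage, through a saddle point with a single imaginary frequency of 1739i cm-1. For the height of the climb, the calculation gives a 28.0 kcal/mol barrier above the minimum at the reactant end of the path, in electronic energy at ωB97M-V/def2-TZVP//B3LYP-D3(BJ)/def2-SVP in the gas phase. The blind forecast of 35.0 kcal/mol for the barrier in electronic energy above the minimum at the reactant end of the path at ωB97M-V/def2-TZVP//B3LYP-D3(BJ)/def2-SVP in the gas phase proved 7.0 kcal/mol too high.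

The geometry comes next. On the carbon side the optimised structure has an H7-C7 distance of 1.10 Å at the reactant end of the path and an H7-C7 distance of 1.39 Å at the transition state. The forecast of 1.42 Å for H7-C7 proved 0.03 Å too long, which counts as a hit. On the nitrogen side the same optimisation yields an H7-N1 distance of 1.32 Å. The forecast of 1.32 Å for H7-N1 proved exactly right, which counts as a hit. The dienamine has an H7-N1 distance of 1.02 Å at the product end of the path.

For the electronic structure, the charges are IAO charges and the bond orders are of Wiberg's kind, in the IAO basis, at B3LYP-D3(BJ)/def2-SVP. The two bonds to the migrating hydrogen show a bond order of 0.44 for H7-N1 at the transition state and a bond order of 0.44 for H7-C7. The carbon chain shows a bond order of 1.33 for C7-C3 and a bond order of 1.34 for C8-C6, next to a bond order of 1.43 for C3-C8. The nitrogen end of the chain has a bond order of 1.46 for C6-N1.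

The atoms at the ends of the moving hydrogen's path carry these charges. The hydrogen itself has a charge of 0.16 e on H7 at the reactant end of the path and a charge of 0.22 e on H7 at the transition state. The methyl carbon has a charge of -0.39 e on C7 at the reactant end of the path and a charge of -0.46 e on C7 at the transition state. The nitrogen has a charge of -0.32 e on N1 at the reactant end of the path and a charge of -0.30 e on N1 at the transition state.

The motion across the saddle point divides as follows: H7-N1 makes up 52% of the stretching of the two forming and breaking bonds in the imaginary mode, and H7-C7 makes up 48% of the stretching of the two forming and breaking bonds in the imaginary mode. In terms of bond order, H7-N1 has covered 50% of the way to its product bond order at the transition state, and H7-C7 has covered 54% of the way to its product bond order. On average the two forming and breaking bonds stand at 52% of their change in bond order. H7-C7 and H7-N1 are about equally far along at the transition state. As to the look of the transition state, the blind forecast that the transition state would be central holds: the transition state is central.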